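`[O:2]=[C:10]=[CH2:9].C[CH:6]([OH:1])[NH2:5]`

Notes to self, ketene plus hemiaminal. At the saddle point the reacting atoms form a ring of six: O1, H1, C9, C10, N5, C6. The whole step reads `[O:2]=[C:10]=[CH2:9].C[CH:6]([OH:1])[NH2:5]>>C[CH:6]=[O:1].[CH3:9][C:10](=[O:2])[NH2:5]`.

Reading it off the structures. In `C[CH:6]([OH:1])[NH2:5]` the carbon C6 carries both the hydroxyl group, O1 with H1, and the amino nitrogen N5. In `[O:2]=[C:10]=[CH2:9]` the carbon C10 sits between O2 and the methylene carbon C9. On the product side N5 is attached to C10 and the former H1 to C9, giving `[CH3:9][C:10](=[O:2])[NH2:5]`, and what remains of the other partner is `C[CH:6]=[O:1]`. So C10-N5 forms and C9-H1 forms, while H1-O1 breaks and N5-C6 breaks. C6-O1 rises to a double bond, and C9-C10 drops to a single bond. Four bonds made or broken, two changed in order, all in the same step.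

The saddle point and the minima on both sides were optimised at B3LYP-D3(BJ)/def2-SVP in the gas phase; every other level here is a single point on those structures.

Questions to keep open while reading on. How high is the barrier at the level of the geometries? What do the two other levels give for it? By how much does the number move at each change of level?

Convention for what comes next: unless something else is named, an energy here is an electronic energy at B3LYP-D3(BJ)/def2-SVP in the gas phase, and a barrier is counted from the separated molecules.

Barriers, with the two levels that share a basis set taken ahead of the third: keeping the structures of the saddle point and of the minima on both sides as B3LYP-D3(BJ)/def2-SVP gave them, the barrier in electronic energy above the separated molecules in the gas phase is 4.7 kcal/mol at B3LYP-D3(BJ)/def2-SVP, 10.2 kcal/mol at B3LYP/def2-SVP and 13.0 kcal/mol at M06-2X/def2-TZVP.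

Reaction energies go in the same order. The calculation gives a -31.2 kcal/mol reaction energy in electronic energy between the separate, relaxed molecules of the two sides at B3LYP-D3(BJ)/def2-SVP in the gas phase. Next comes a -31.5 kcal/mol reaction energy in electronic energy between the separate, relaxed molecules of the two sides at B3LYP/def2-SVP//B3LYP-D3(BJ)/def2-SVP in the gas phase. The third level gives a -25.8 kcal/mol reaction energy in electronic energy between the separate, relaxed molecules of the two sides at M06-2X/def2-TZVP//B3LYP-D3(BJ)/def2-SVP in the gas phase.

Now the shifts of the barrier against the level of the geometries. In electronic energy in the gas phase, the change from B3LYP-D3(BJ)/def2-SVP to B3LYP/def2-SVP//B3LYP-D3(BJ)/def2-SVP raises the barrier, counted from the separated molecules, by 5.5 kcal/mol. In electronic energy in the gas phase, the change from B3LYP-D3(BJ)/def2-SVP to M06-2X/def2-TZVP//B3LYP-D3(BJ)/def2-SVP raises the barrier, counted from the separated molecules, by 8.3 kcal/mol.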